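`Br[C:1]1=[CH:6][CH2:4][CH2:8]1>>Br[C:1]([CH:6]=[CH2:4])=[CH2:8]`

`CC(C)(C)[C:1]1=[CH:6][CH2:4][CH2:8]1>>CC(C)(C)[C:1]([CH:6]=[CH2:4])=[CH2:8]`

Each of the two reactions drawn here, read from left to right, is an electrocyclic ring opening of a cyclobutene.

What stays the same in both is the ring: four carbons, C1, C6, C4 and C8, with a double bond between C1 and C6 and two methylene carbons, C4 and C8, bonded to each other. In the bromo member and the tert-butyl member alike, the bond that breaks is C4-C8, and no bond forms between atoms that were not already joined. C6-C4 and C1-C8 each rise to a double bond, and C6-C1 drops to a single bond. The one group that changes stands on C1: a bromine atom in the bromo member, a tert-butyl group in the tert-butyl member. C1 is bonded directly to C8, which places the group next to one end of the breaking bond. Each product is an open-chain diene with C4 and C8 as its terminal methylene carbons and the group on C1, an inner carbon of the diene.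

Electronic energy and the gas phase apply to every barrier here; the two barriers have the same kind of zero: the reactant at its lowest located minimum; each structure is the one optimised at B3LYP-D3(BJ)/def2-SVP, whatever the level of its energy; which barrier is the lower is said only for gaps over 1.0 kcal/mol.

At B3LYP/def2-SVP one finds a barrier of 36.1 kcal/mol for the bromo member and of 37.8 kcal/mol for the tert-butyl member; the bromo member's is the lower by 1.7 kcal/mol.

For the bromo member the barrier at B3LYP-D3(BJ)/def2-SVP is 35.5 kcal/mol, for the tert-butyl member it is 36.9 kcal/mol, a gap of 1.4 kcal/mol with the bromo member as the lower.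

Going from B3LYP/def2-SVP to B3LYP-D3(BJ)/def2-SVP, the barrier of the bromo member moves by -0.6 kcal/mol, that of the tert-butyl member by -0.9 kcal/mol; taken as the tert-butyl member's barrier less the bromo member's, the gap is +1.7 kcal/mol at B3LYP/def2-SVP and +1.4 kcal/mol at B3LYP-D3(BJ)/def2-SVP, a move of 0.3 kcal/mol.

With 177 pairs of 120 reactions of this class counted, 0.7 kcal/mol is the median size of a barrier's move and 0.1 kcal/mol that of a gap's; eight of ten gaps move by 0.8 kcal/mol or less; the order that is called at B3LYP/def2-SVP, in 113 pairs, stands at B3LYP-D3(BJ)/def2-SVP in 107, is turned round in none and is too close to call in 6; this pair is one of those counted.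

When a further pair of the class is taken up, carry the gap over from B3LYP/def2-SVP to B3LYP-D3(BJ)/def2-SVP unchanged and allow 0.8 kcal/mol, which covers eight cases of ten; a barrier by itself moves by 0.7 kcal/mol in the median, at least twice as far as a gap (0.1 kcal/mol); none of these numbers says how accurate either level is.

Here the gap moves by 0.3 kcal/mol, which is within the allowance of 0.8 kcal/mol; the pair's order holds: the bromo member has the lower barrier at B3LYP/def2-SVP and at B3LYP-D3(BJ)/def2-SVP.

How often such an estimate holds was counted on some computed cases of the class; for further cases it may hold less often.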